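Let us begin with what the forecaster could see: the two structures, the bonds that change, the level and the medium. What it could not see was any number from the calculation. We put the same thing on the board: `[CH:9]#[N+:4][NH-:7].CC(=O)OC[C:3]#[C:6]C>>CC(=O)OC[c:3]1[nH:7][n:4][cH:9][c:6]1C`.

As drawn, from left to right, this step is a 1,3-dipolar cycloaddition of a nitrile imine to an alkyne.

Partner A is `[CH:9]#[N+:4][NH-:7]`, which bears N4, N7 and C9, and partner B is `C[C:6]#[C:3]COC(C)=O`, which bears C3 and C6.

In partner A, C9 carries a hydrogen and a triple bond to N4, N4 bears a formal positive charge, and N7 bears a hydrogen and a formal negative charge. In partner B, C3 and C6 share a triple bond. C3 carries a methylene group with the ester on it, and C6 carries a methyl group. Two bonds must form, C9-C6 and N7-C3, so a ring of five atoms closes.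

The forecaster reasoned that closing this ring should release a large amount of energy. The forecaster concluded that the transition state should therefore sit early on the path, with both new bonds still long. The forecaster judged that the two groups on the triple bond would polarize it only weakly. The forecaster argued that the carbon end of partner A should be the larger and more radical-like terminus. That should make C9-C6 the shorter of the two new bonds at the transition state, with N7-C3 the longer. The forecaster reasoned that the reactive dipole and the large release of energy should keep the barrier down, while the alkyl groups should push it up somewhat.

Now we turn to the calculation. The saddle point it locates carries a single imaginary frequency of 426i cm-1. We trace the path in both directions from there, and the path has a single stage.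

We take the carbon-carbon contact now, where the optimised structure has a C9-C6 distance of 2.39 Å at the transition state. The forecast of 2.20 Å for C9-C6 was 0.19 Å too short. Then comes a C9-C6 distance of 1.42 Å at the product end of the path.

The other new bond shows an N7-C3 distance of 2.29 Å at the transition state. The forecast of 2.36 Å for N7-C3 was 0.07 Å too long, which counts as a hit. But the guess that C9-C6 would be the shorter of the two new bonds at the transition state does not hold. The ring closes with an N7-C3 distance of 1.37 Å at the product end of the path.

Lengths alone leave us short of a full description, and we need a definition for the next step: by bond order is meant the Wiberg bond order in the IAO basis, by charge the IAO charge, at B3LYP-D3(BJ)/def2-SVP. The two new contacts show a C9-C6 bond order of 0.23 at the transition state and an N7-C3 bond order of 0.23. The bonds that the partners bring along stand at a C6-C3 bond order of 2.54, an N4-N7 bond order of 1.51 and a C9-N4 bond order of 2.14. Measured against the finished ring, C9-C6 has covered 17% of the way to its product bond order, and N7-C3 has covered 18% of the way to its product bond order. On average the two forming bonds stand at 18% of their change in bond order. The blind forecast that the transition state would be early holds: the saddle point is early.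

Let us write the orbitals beside this. Comparing the two possible pairings, the gap from the HOMO of partner B to the LUMO of partner A at B3LYP-D3(BJ)/def2-SVP, 6.4 eV, is smaller than the gap from the HOMO of partner A to the LUMO of partner B at B3LYP-D3(BJ)/def2-SVP, 6.8 eV. Looking at where the electrons sit, partner A has given up 0.04 e of charge at the transition state, and partner B has taken up 0.04 e of charge at the transition state.

Energies come next, and what follows is electronic energy at M06-2X/def2-TZVP on geometries from B3LYP-D3(BJ)/def2-SVP in the gas phase, with each barrier counted from the separated molecules, wherever nothing else is named. The whole step comes to a -108.8 kcal/mol reaction energy at M06-2X/def2-TZVP//B3LYP-D3(BJ)/def2-SVP in the gas phase, in electronic energy, between the separate, relaxed molecules of the two sides.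

We also split the saddle point into its two fragments. The electronic distortion energy of partner B at B3LYP-D3(BJ)/def2-SVP in the gas phase, 9.5 kcal/mol, is smaller than that of partner A, 11.7 kcal/mol. Against these costs stands an electronic interaction energy of -16.2 kcal/mol between the two distorted partners at the transition state at B3LYP-D3(BJ)/def2-SVP in the gas phase.

Now the height of the climb. Level after level on the same structures (the saddle point and the minima on both sides, from B3LYP-D3(BJ)/def2-SVP), the barrier in electronic energy above the separated molecules in the gas phase reads 5.0 kcal/mol at B3LYP-D3(BJ)/def2-SVP, 8.6 kcal/mol at M06-2X/6-311+G(d,p), 6.5 kcal/mol at M06-2X/6-31G(d), 4.7 kcal/mol at PBE0-D3(BJ)/def2-SVP and 10.8 kcal/mol at M06-2X/def2-TZVP. The blind forecast of 13.0 kcal/mol for the barrier in electronic energy above the separated molecules at M06-2X/def2-TZVP//B3LYP-D3(BJ)/def2-SVP in the gas phase was 2.2 kcal/mol too high.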